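`C[Si:2](C)(C)[C:1](C1CCCC1)=[O:6]`

Start with the drawing, class. C1 is a carbonyl carbon: it carries O6, the cyclopentyl ring and Si2, a silicon with three methyl groups. Here is the step: `C[Si:2](C)(C)[C:1](C1CCCC1)=[O:6]>>C[Si:2](C)(C)[O:6][C:1]C1CCCC1`. The step drawn here, read from left to right, is a 1,2-shift of silicon from carbon to oxygen in an acylsilane.

What has to change? The new bond Si2-O6 forms, Si2-C1 breaks, and C1-O6 drops to a single bond. What does that leave on C1? It has two bonds, one to O6 and one to the ring, so C1 is a carbene carbon.

What would you predict from the structures alone? The forecaster reasoned that the silicon-oxygen bond would be much stronger than the silicon-carbon bond. That gain should have to pay for destroying the carbon-oxygen double bond and generating a carbene. So the forecaster expected the step to be clearly uphill. It pictured silicon bridging C1 and O6 on the way across. It expected the barrier to lie above the product.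

Now for the numbers, and first the ground rules: the level is ωB97M-V/def2-TZVP//B3LYP-D3(BJ)/def2-SVP in the gas phase and the energies are given in electronic energy, unless something else is named; a barrier is counted from the reactant at its lowest located minimum. How high is the climb? The calculation finds a 30.0 kcal/mol barrier in electronic energy above the reactant at its lowest located minimum at ωB97M-V/def2-TZVP//B3LYP-D3(BJ)/def2-SVP in the gas phase. Concerning the height of the saddle point, the blind forecast of 33.0 kcal/mol for the barrier in electronic energy above the reactant at its lowest located minimum at ωB97M-V/def2-TZVP//B3LYP-D3(BJ)/def2-SVP in the gas phase lies 3.0 kcal/mol over the calculated value.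

Zero-point energy comes next, and with it you read a 28.8 kcal/mol barrier in electronic energy with zero-point energy above the reactant at its lowest located minimum at ωB97M-V/def2-TZVP//B3LYP-D3(BJ)/def2-SVP in the gas phase. Enthalpy brings a 28.5 kcal/mol barrier in enthalpy above the reactant at its lowest located minimum at ωB97M-V/def2-TZVP//B3LYP-D3(BJ)/def2-SVP in the gas phase. Free energy brings a 28.7 kcal/mol barrier in free energy (harmonic, 1 atm) above the reactant at its lowest located minimum at ωB97M-V/def2-TZVP//B3LYP-D3(BJ)/def2-SVP in the gas phase.

What does the treatment of low modes after Grimme do? It gives each vibration an entropy between that of a harmonic oscillator and that of a free rotor, the softer the vibration the closer to the rotor, and all other terms stay harmonic. With that treatment you get a 28.9 kcal/mol barrier in free energy (low modes after Grimme, 1 atm) above the reactant at its lowest located minimum at ωB97M-V/def2-TZVP//B3LYP-D3(BJ)/def2-SVP in the gas phase. The standard state comes last, and the harmonic treatment gives a 28.7 kcal/mol barrier in free energy (harmonic, 1 M) above the reactant at its lowest located minimum at ωB97M-V/def2-TZVP//B3LYP-D3(BJ)/def2-SVP in the gas phase. Low modes after Grimme give a 28.9 kcal/mol barrier in free energy (low modes after Grimme, 1 M) above the reactant at its lowest located minimum at ωB97M-V/def2-TZVP//B3LYP-D3(BJ)/def2-SVP in the gas phase.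

From where do you count? So far every barrier has started from the same zero. Take the other starting point and you read a 29.3 kcal/mol barrier in electronic energy above the minimum at the reactant end of the path at ωB97M-V/def2-TZVP//B3LYP-D3(BJ)/def2-SVP in the gas phase.

Where does the step lead? The calculation has a reaction energy in electronic energy between the minima at the two ends of the path at B3LYP-D3(BJ)/def2-SVP in the gas phase that comes to 29.5 kcal/mol. It also has a reaction energy in electronic energy between the minima at the two ends of the path at ωB97M-V/def2-TZVP//B3LYP-D3(BJ)/def2-SVP in the gas phase that comes to 23.0 kcal/mol. Then comes a reaction energy in electronic energy between the separate, relaxed molecules of the two sides at ωB97M-V/def2-TZVP//B3LYP-D3(BJ)/def2-SVP in the gas phase that comes to 23.7 kcal/mol. The blind forecast of 25.0 kcal/mol for the reaction energy in electronic energy between the separate, relaxed molecules of the two sides at ωB97M-V/def2-TZVP//B3LYP-D3(BJ)/def2-SVP in the gas phase lies 1.3 kcal/mol over the calculated value and counts as a hit.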